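`[cH:11]1[cH:2][cH:3][n:9][n:8][cH:7]1.C/[CH:6]=[CH:10]/[N+](=O)[O-]>>C[C@H:6]1[C@@H:3]2[CH:2]=[CH:11][C@@H:7]([N:8]=[N:9]2)[C@@H:10]1[N+](=O)[O-]`

`[cH:11]1[cH:2][cH:3][n:9][n:8][cH:7]1.C/[CH:6]=[CH:10]/C>>C[C@H:6]1[C@@H:3]2[CH:2]=[CH:11][C@@H:7]([N:8]=[N:9]2)[C@@H:10]1C`

The pair shown is made of two reactions of a single class: each time, from left to right as drawn, a Diels-Alder reaction of an azine with an alkene or allene.

Same in both: the left-hand side is the six-membered ring C11, C2, C3, N9, N8, C7, with its two nitrogens adjacent, plus an open-chain trans alkene whose double bond is C6-C10, with a methyl group on C6. The right-hand side is one bicyclic molecule: C3 and C7 are the bridgeheads, linked by three two-atom bridges, C2-C11, N9-N8 and C6-C10.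

New on the right: two bonds, C3-C6 and C7-C10. No pair of atoms loses its connection; what goes is double-bond character. C6-C10 drops to a single bond. In the old ring, C3-N9, N8-C7, C2-C3 and C11-C7 drop to single bonds, while N9-N8 rises to a double bond and C11-C2 does too.

The one changed group stands on C10: a nitro group in the nitro member, a methyl group in the methyl member. C10 is itself an atom whose bonds change. On the left the group sits on an alkene carbon; on the right it sits on a saturated bridge carbon, bonded to C6 and C7.

Neither the kind of energy nor the medium changes: each number is an electronic reaction energy in the gas phase; lower means further towards the negative; at 1.0 kcal/mol or less apart, two reaction energies are too close to call; a reaction energy is, for both members, the difference between the separate, relaxed molecules of the two sides, left-hand side subtracted from right-hand side; the same structures, those optimised at B3LYP-D3(BJ)/def2-SVP, are used at both levels.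

The nitro member has a reaction energy of -7.4 kcal/mol at B3LYP-D3(BJ)/def2-SVP, the methyl member one of -7.6 kcal/mol: a difference of 0.2 kcal/mol, too close to call.

For the reaction energy at B3LYP-D3(BJ)/def2-TZVP the calculation returns -0.9 kcal/mol for the nitro member and -2.0 kcal/mol for the methyl member; the difference comes to 1.1 kcal/mol, and the lower value belongs to the methyl member.

Run the methyl member's reaction forwards and the nitro member's backwards, on paper: the energy of that exchange is the methyl member's reaction energy less the nitro member's.

From B3LYP-D3(BJ)/def2-SVP to B3LYP-D3(BJ)/def2-TZVP, +6.5 kcal/mol is the shift of the nitro member's reaction energy and +5.6 kcal/mol that of the methyl member's; that takes the difference from -0.2 kcal/mol to -1.1 kcal/mol: a change of 0.9 kcal/mol.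

For 319 counted pairs from 277 reactions of the class, this change of level shifts a reaction energy by 5.9 kcal/mol and the difference within a pair by 0.6 kcal/mol, median sizes; in eight pairs out of ten the difference changes by at most 1.2 kcal/mol; a lower member is named at B3LYP-D3(BJ)/def2-SVP in 233 pairs; at B3LYP-D3(BJ)/def2-TZVP that member stays lower in 206, gives way in none, and the call is too close in 27; this pair was itself counted for the class.

If a further pair from the class is to be judged, take the difference as it stands at B3LYP-D3(BJ)/def2-SVP and use that value at B3LYP-D3(BJ)/def2-TZVP: eight pairs out of ten stay within 1.2 kcal/mol; of the 233 ranked pairs the ranking survives in 206; single reaction energies are shifted at least twice as much, 5.9 kcal/mol against 0.6 kcal/mol in the median; whether either level is right in itself, these counts do not say.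

The rule, applied to this pair, misses by 0.9 kcal/mol, within the 1.2 kcal/mol allowed; at B3LYP-D3(BJ)/def2-SVP no lower member can be named, while at B3LYP-D3(BJ)/def2-TZVP the methyl member lies lower.

How often such an estimate holds was counted on some computed cases of the class; for further cases it may hold less often.

For steps of this kind the more reliable ωB97M-V/def2-TZVP puts the reaction energy about 10 kcal/mol lower than B3LYP-D3(BJ)/def2-TZVP does.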